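In `N#Cc1ccc(/[CH:2]=[CH:6]/[CH2:4][N:8]=[N+:3]=[N-:7])cc1>>N#Cc1ccc([C@H:2]([CH:6]=[CH2:4])[N:7]=[N+:3]=[N-:8])cc1`, one bond has to be made, N7-C2, and one has to be broken, N8-C4. The step drawn here, read from left to right, is a [3,3]-sigmatropic shift of an allylic azide (Winstein rearrangement). The reactant `N#Cc1ccc(/[CH:2]=[CH:6]/[CH2:4][N:8]=[N+:3]=[N-:7])cc1` is a neutral molecule built from a benzene ring, a cyano group on that ring, and a three-carbon chain that ends in an azide. The chain is attached to the ring through C2, para to the cyano group. C2 bears one hydrogen and is joined by a double bond to C6, which also bears one hydrogen. The ring and C4 stand trans across that double bond. C4 is a methylene carbon, joined by single bonds to C6 and to N8. The azide runs from N8 through N3 to N7: N8 is the nitrogen attached to carbon, N3 is the central nitrogen with a formal positive charge, and N7 is the terminal nitrogen with a formal negative charge. Both nitrogen-nitrogen bonds are drawn double. The reacting atoms make up a chain of six, C2, C6, C4, N8, N3 and N7, whose two ends, C2 and N7, are unbonded in the reactant. In the product `[CH2:4]=[CH:6][C@H:2]([N:7]=[N+:3]=[N-:8])c1ccc(C#N)cc1`, N7-C2 is the new bond, C4-C6 rises to a double bond and C6-C2 drops to a single bond. C2 now bears the ring, one hydrogen, N7 and C6, and is drawn as a stereocentre. C4 is the methylene end of a vinyl group, and N8 is the terminal nitrogen with the formal negative charge. On geometries from B3LYP-D3(BJ)/def2-SVP throughout: electronic energies in the gas phase, with barriers from the reactant at its lowest located minimum. This step's barrier reads 25.9 kcal/mol at B3LYP-D3(BJ)/def2-SVP and 23.5 kcal/mol at B3LYP-D3(BJ)/def2-TZVP, a move by -2.4 kcal/mol. That move has a median of -2.2 kcal/mol in its class (46 steps computed alike) and runs from -2.6 kcal/mol to -1.6 kcal/mol in eight of ten: this step lies inside that span. Add the class's median to a barrier at B3LYP-D3(BJ)/def2-SVP: in eight of ten or more of these steps the sum lay within 0.6 kcal/mol of the barrier at B3LYP-D3(BJ)/def2-TZVP; on a next step of the class allow for as much. For this step the sum is 23.7 kcal/mol and the barrier at B3LYP-D3(BJ)/def2-TZVP 23.5 kcal/mol: 0.2 kcal/mol apart, within the allowance; taken as it is, the barrier at B3LYP-D3(BJ)/def2-SVP misses that at B3LYP-D3(BJ)/def2-TZVP by 2.4 kcal/mol; this step is itself among the 46 steps counted.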